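`CC(=O)/[CH:1]=[N+:3](\C)[CH2-:7].C=CC[CH:9]=[CH2:8]`

The bonds to be made are C1-C8 and C7-C9, in the reaction `CC(=O)/[CH:1]=[N+:3](\C)[CH2-:7].C=CC[CH:9]=[CH2:8]>>C=CC[C@H:9]1[CH2:7][N:3](C)[C@@H:1](C(C)=O)[CH2:8]1`. The step drawn here, read from left to right, is a 1,3-dipolar cycloaddition of an azomethine ylide to an alkene. On the left, the ylide `CC(=O)/[CH:1]=[N+:3](\C)[CH2-:7]` has C1 double-bonded to N3, and C1 also bears an acetyl group, whose carbonyl takes no part in the drawn change. N3 carries a formal positive charge, a methyl group and C7, a methylene carbon with a formal negative charge. The partner `C=CC[CH:9]=[CH2:8]` holds two terminal double bonds. The one between C8 and C9 is the one that reacts, and C9 carries the allyl group; the other double bond belongs to that allyl group and stands unchanged in the drawn product. Both new bonds link an end of the ylide to an end of the reacting double bond: C7 joins C9, C1 joins C8, and C8-C9 and C1-N3 each drop to a single bond. The product `C=CC[C@H:9]1[CH2:7][N:3](C)[C@@H:1](C(C)=O)[CH2:8]1` carries no formal charges. Its ring has five members, one of them a nitrogen atom, and the acetyl group and the allyl group both stay on it as substituents. The transition state that the calculation locates is endo, with the allyl group as the reference, and s-cis at the carbonyl group.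

What the structures leave open is the energy along the way. The setting, unless another is named: electronic energy, B3LYP-D3(BJ)/def2-SVP, the gas phase, with a barrier measured from the complex of the two partners. The bond orders are of Wiberg's kind, in the IAO basis and the charges are IAO charges. The pairs of atoms to watch along the path are C1 with C8 and C7 with C9: once 24% of the stretch of the path in which the bonds change lies behind, the electronic energy at B3LYP-D3(BJ)/def2-SVP in the gas phase has come to 5.1 kcal/mol above the complex of the two partners; C1-C8 measures 2.59 Å (bond order 0.14), C7-C9 measures 2.49 Å (0.17). Where does the transition state lie? The transition state is reached at 40% of the stretch of the path in which the bonds change. How high is the barrier there? The calculation gives a barrier that comes to 6.9 kcal/mol above the complex of the two partners, in electronic energy at B3LYP-D3(BJ)/def2-SVP in the gas phase. On the same geometry, a second treatment of the energy yields a barrier that comes to 9.3 kcal/mol above the complex of the two partners, in electronic energy at ωB97M-V/def2-TZVP//B3LYP-D3(BJ)/def2-SVP in the gas phase. How far have the two forming bonds come at this saddle point? At the transition state the two forming bonds stand, on average, at 30% of their change in bond order; under 40% counts as early and over 60% as late, so it is early; the per cent of the stretch measures something else, the place on the way. The path runs in one stage.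

Turning then to C1-C8 and C7-C9 again, once 99% of the stretch of the path in which the bonds change lies behind, the electronic energy at B3LYP-D3(BJ)/def2-SVP in the gas phase has come to 33.0 kcal/mol below the complex of the two partners; C1-C8 measures 1.72 Å (bond order 0.89), C7-C9 measures 1.57 Å (0.96). The point at 99% of that stretch is not the path's end: its energy stands 10.0 kcal/mol above the minimum at the product end of the path. The step comes out with a reaction energy that comes to -43.0 kcal/mol between the minima at the two ends of the path, in electronic energy at B3LYP-D3(BJ)/def2-SVP in the gas phase. For steps of this kind the more reliable ωB97M-V/def2-TZVP puts the reaction energy about 9 kcal/mol lower than B3LYP-D3(BJ)/def2-SVP does, which would make it about -52 kcal/mol for this step.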